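The bonds to make and break in `CN(C)[C@H]1[C@H](C=O)[C@@:3]2(C)[N:1]=[N:6][C@@H:9]1[N:2]=[N:7]2>>CN(C)[C@H]1[C@H](C=O)[C:3](C)=[N:1][N:6]=[CH:9]1.[N:2]#[N:7]`: the drawing joins no new pair of atoms, and C3-N7 and N2-C9 are the two that break. As drawn, from left to right, this step is a retro-Diels-Alder loss of dinitrogen from the bicyclic adduct of an azine and an alkene. The reactant is a bicycle with C3 and C9 as bridgeheads, linked by three bridges of two atoms each. One bridge is N1 and N6, doubly bonded to each other, with N1 on C3 and N6 on C9. Another is N7 and N2, also doubly bonded, with N7 on C3 and N2 on C9. The third is a pair of saturated carbons, each with one hydrogen: the one on C3 carries a formyl group, the one on C9 a dimethylamino group. C3 itself carries a methyl group, and C9 a hydrogen. N7 and N2 leave as dinitrogen, and N7-N2 rises to a triple bond. What stays behind is a six-membered ring. In it C3-N1 rises to a double bond at the methyl-bearing carbon, C9-N6 rises to a double bond at the carbon with the hydrogen, and N6-N1 drops to a single bond. The geometries come from B3LYP-D3(BJ)/def2-SVP; the barriers, electronic energies in the gas phase, count from the reactant at its lowest located minimum. The barrier of this step: 12.1 kcal/mol at B3LYP-D3(BJ)/def2-SVP; 11.1 kcal/mol at B3LYP-D3(BJ)/def2-TZVP; the move, -1.0 kcal/mol. Over 376 steps of the class, computed alike, that change has a median of -1.3 kcal/mol; its middle eight tenths run from -1.5 kcal/mol to -1.1 kcal/mol: this step lies over the upper end of that span. The rule to carry over to a next step of this class computed alike: barrier at B3LYP-D3(BJ)/def2-SVP plus the class's median gives the barrier at B3LYP-D3(BJ)/def2-TZVP, within 0.2 kcal/mol for eight of ten or more of the steps counted. With nothing added this step's barriers at B3LYP-D3(BJ)/def2-SVP and at B3LYP-D3(BJ)/def2-TZVP lie 1.0 kcal/mol apart; with the median added the sum reads 10.8 kcal/mol and misses by 0.3 kcal/mol: outside the allowance. This step is not among the 376 steps counted.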